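Read the groups off the drawing: `C[C:7]#[N+:4][N-:6]c1ccccc1.CCO[C:2]#[CH:1]>>CCO[c:2]1[n:6](-c2ccccc2)[n:4][c:7](C)[cH:1]1`. In `C[C:7]#[N+:4][N-:6]c1ccccc1`, C7 carries a methyl group and N6 a phenyl group. On the alkyne, C1 carries a hydrogen and C2 carries the group that varies. The ethoxy member, `[CH:1]#[C:2]OCC`, has its oxygen bound directly to C2. The methoxymethyl member, `[CH:1]#[C:2]COC`, has a methylene between C2 and the ether oxygen. Two bonds form, C7-C1 and N6-C2. The product ring, as in `CCOc1cc(C)nn1-c1ccccc1`, has five atoms. So the change sits on an atom that gains a bond.

The forecaster reasoned that an ethoxy oxygen conjugated with the triple bond would polarize it strongly and push electron density onto C1. C1 should then attack the electrophilic C7, and the electron-poor C2 should accept the nucleophilic N6. The forecaster also argued that the raised occupied orbital of the alkyne would sit closer to the unoccupied orbital of its partner. The forecaster judged the methoxymethyl group to be insulated from the triple bond by a saturated carbon. That alkyne should behave much like an unactivated terminal alkyne. The forecaster concluded that the ethoxy member would have the lower barrier and expected a definite gap between the two.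

For all energies below, unless the sentence names something else, read every energy as electronic energy at ωB97M-V/def2-TZVP on geometries from B3LYP-D3(BJ)/def2-SVP in the gas phase and every barrier as measured from the separated molecules. On which member comes out on top: the blind forecast that the ethoxy member would have the lower barrier does not hold: the barrier in electronic energy above the separated molecules at ωB97M-V/def2-TZVP//B3LYP-D3(BJ)/def2-SVP in the gas phase for the ethoxy member, 6.4 kcal/mol, is higher than that for the methoxymethyl member, 4.9 kcal/mol. The blind forecast of 3.0 kcal/mol for the gap by which the ethoxy member would lie below the other, both barriers taken in electronic energy above the separated molecules at ωB97M-V/def2-TZVP//B3LYP-D3(BJ)/def2-SVP in the gas phase, came out 4.5 kcal/mol too large.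

Stated from one member to the other, the barrier in electronic energy above the separated molecules at ωB97M-V/def2-TZVP//B3LYP-D3(BJ)/def2-SVP in the gas phase of the ethoxy member lies 1.5 kcal/mol above that of the methoxymethyl member.

Now the two saddle points, and for reading them, the bond orders are of Wiberg's kind, in the IAO basis, at B3LYP-D3(BJ)/def2-SVP. The transition state is early in both members. The varied group sits on C2, one end of N6-C2. The other new bond, C7-C1, starts at C1, the neighbouring atom. Looking at both of these bonds, the two members are about the same in the mean share of their change in bond order that the two forming bonds have made, the share of its change in bond order that C7-C1 has made, the share of its change in bond order that N6-C2 has made and the synchronicity, all at the transition state.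

At the end of the step, the reaction energy in electronic energy between the separate, relaxed molecules of the two sides at ωB97M-V/def2-TZVP//B3LYP-D3(BJ)/def2-SVP in the gas phase for the methoxymethyl member, -111.0 kcal/mol, is higher than that for the ethoxy member, -116.7 kcal/mol.

One last pair of barriers to keep beside the main ones: the barrier in electronic energy above the separated molecules at B3LYP-D3(BJ)/def2-SVP in the gas phase for the ethoxy member, 2.9 kcal/mol, is higher than that for the methoxymethyl member, 1.5 kcal/mol.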